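`CS[C:5](=[S:8])[O:4][CH2:9][CH2:7]C(=O)C(F)(F)F`

Here are the bonds that you have to make and break today: H7-S8 forms, H7-C7 breaks and C9-O4 breaks, all in the step `CS[C:5](=[S:8])[O:4][CH2:9][CH2:7]C(=O)C(F)(F)F>>CS[C:5]([SH:8])=[O:4].O=C(C(F)(F)F)[CH:7]=[CH2:9]`.

The step drawn here, read from left to right, is a Chugaev elimination.

Read the reactant, `CS[C:5](=[S:8])[O:4][CH2:9][CH2:7]C(=O)C(F)(F)F`, atom by atom. S8 is double-bonded to C5, and C5 also carries O4 and a methylthio group. O4 is bonded to C9, a methylene carbon. C9 is bonded to C7, and C7 carries H7 and a carbonyl group that bears the trifluoromethyl group. Now walk round from H7 through C7, C9, O4, C5 and S8, and the new bond H7-S8 closes the loop. The reacting atoms form a ring of six atoms at the transition state. That transition state is s-cis: the non-reacting carbonyl group on C7 has its oxygen on the same side of its bond to C7 as the forming double bond C7-C9.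

On the right of the arrow you find two molecules. In `[CH2:9]=[CH:7]C(=O)C(F)(F)F`, C7-C9 rises to a double bond. In `CS[C:5](=[O:4])[SH:8]`, the former H7 sits on S8, O4-C5 rises to a double bond and C5-S8 drops to a single bond.

You now have the bookkeeping from the drawing. What the drawing leaves open is the energy of this step and the place of its transition state, and for those you need the calculation. Unless something else is named, an energy here is an electronic energy at B3LYP-D3(BJ)/def2-SVP in the gas phase, and a barrier is counted from the minimum at the reactant end of the path. Bond orders are Wiberg bond orders in the IAO basis.

Start with the three bonds you named: H7-S8, H7-C7 and C9-O4. 1% into the stretch of the path in which the bonds change, the electronic energy at B3LYP-D3(BJ)/def2-SVP in the gas phase stands at 12.8 kcal/mol above the minimum at the reactant end of the path; H7-S8 is 2.17 Å long (bond order 0.07), H7-C7 is 1.10 Å long (0.84), C9-O4 is 1.47 Å long (0.89).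

Where does the transition state lie? The transition state comes at 45% of the stretch of the path in which the bonds change.

How high does it stand? The climb to it comes out as a 33.5 kcal/mol barrier in electronic energy above the minimum at the reactant end of the path at B3LYP-D3(BJ)/def2-SVP in the gas phase. Right beside it stands a 38.6 kcal/mol barrier in electronic energy above the minimum at the reactant end of the path at ωB97M-V/def2-TZVP//B3LYP-D3(BJ)/def2-SVP in the gas phase.

How far have the three bonds come at that point? The three forming and breaking bonds have made 54% of their change in bond order at the transition state, on average: by that measure (under 40% early, over 60% late) it is central; where it lies on the way, in per cent of the stretch, is another measure. Along the path the bonds change in one stage.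

Go on along the path and read H7-S8, H7-C7 and C9-O4 again. 100% into the stretch of the path in which the bonds change, the electronic energy at B3LYP-D3(BJ)/def2-SVP in the gas phase stands at 16.1 kcal/mol above the minimum at the reactant end of the path; H7-S8 is 1.35 Å long (bond order 0.93), H7-C7 is 2.10 Å long (0.03), C9-O4 is 2.28 Å long (0.08).

The point at 100% of that stretch is not the path's end: its energy stands 10.5 kcal/mol above the minimum at the product end of the path. The calculation finds a reaction energy of 5.6 kcal/mol in electronic energy between the minima at the two ends of the path at B3LYP-D3(BJ)/def2-SVP in the gas phase.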